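Here is the step, and you begin with the groups at its reacting atoms: `CC(C)O[C-:4]([CH:9]=[CH2:7])[N+:5]#[C:3]C>>CC(C)O[C:4]1=[CH:9][CH2:7][C:3](C)=[N:5]1`. The step drawn here, read from left to right, is a 1,5-electrocyclisation of a C-vinyl nitrile ylide. What sits where? C3, the carbon at one end of the triple bond to N5, carries a methyl group. C7 is the methylene end of the vinyl group, and C9 is the inner carbon of that group, bonded to C4. C4 carries the isopropoxy group and the formal negative charge, and N5 beside it carries the formal positive charge. The reactant is an open chain with these two opposite formal charges on neighbouring atoms. What is the product? It is a neutral five-membered ring with one nitrogen in it and two substituents, the isopropoxy group and the methyl group. Which bond is new? C3-C7 forms, and it closes the ring. Which bond is gone? None breaks; what else changes in the drawing is bond order. C4-C9 rises to a double bond. C9-C7 drops to a single bond. The triple bond at N5 is a double bond in the product, and the formal charges on C4 and N5 are gone. C7 ends up as a ring methylene.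
Geometries, harmonic frequencies and energies are all computed at B3LYP-D3(BJ)/def2-SVP in the gas phase; both reaction energies are differences between the reactant and the product, each at its lowest located minimum, product side less reactant side; throughout this class one molecule becomes another. This step's reaction energy: -45.1 kcal/mol in electronic energy, -43.1 kcal/mol with zero-point energy; the correction is +2.0 kcal/mol. Zero-point energy is what vibrations hold even at absolute zero; no molecule is gained or lost here, so the correction reflects stiffer or softer vibrations, not more or fewer of them. Across all classes, over 14,077 computed steps in which one molecule becomes another (none larger than 26 non-hydrogen atoms), 0.0 kcal/mol is the median correction, and from -0.9 kcal/mol to +1.8 kcal/mol lie four in five; for a step whose class is not counted, that gives: the electronic reaction energy as it stands, margin 1.8 kcal/mol. Within the class, over 99 counted steps, the correction has its median at +1.9 kcal/mol; +1.6 kcal/mol to +2.1 kcal/mol holds four of five; this step's own correction lies inside that range. The finer rule puts the reaction energy with zero-point energy of a further step of the class at its electronic reaction energy plus 1.9 kcal/mol, margin 0.3 kcal/mol (how far that range reaches from its median); such a margin covers the correction alone and says nothing of how accurate either reaction energy is. Here the rule by the count of molecules leaves -45.1 kcal/mol as it stands, and the calculation gives -43.1 kcal/mol: a gap of 2.0 kcal/mol, outside that rule's margin of 1.8 kcal/mol. The class's rule yields -45.1 kcal/mol plus 1.9 kcal/mol, that is -43.2 kcal/mol, and leaves 0.1 kcal/mol to the computed -43.1 kcal/mol: inside the class's margin of 0.3 kcal/mol; here the class's rule comes nearer. With the geometries unchanged, a better level, ωB97M-V/def2-TZVP, gives this step an electronic reaction energy of -52.6 kcal/mol.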